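`C=CC[N+:7](=[CH2:1])[O-:9].C[C:5]#[CH:8]`

All right, let us draw it out and read the structures before anything else. On the left stands the nitrone `C=CC[N+:7](=[CH2:1])[O-:9]`. N7 carries an allyl chain, is doubly bonded to the methylene carbon C1 and singly bonded to O9, with a formal plus on N7 and a formal minus on O9. Beside it stands an alkyne, with C5 triple-bonded to C8. C8 carries a hydrogen. C5 carries the group we vary: a methyl group in `[CH:8]#[C:5]C` and a methoxy group in `C#COC`. Nothing else on the board differs between the two members.

Now the bonds. Two bonds must form, C1-C5 and O9-C8. C1-N7 drops to a single bond, and C5-C8 drops to a double bond. The five atoms N7, C1, C5, C8 and O9 close into a ring, and we arrive at `C=CCN1CC(C)=CO1` in the methyl member and `C=CCN1CC(OC)=CO1` in the methoxy member.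

The varied group therefore sits directly on an atom that gains a bond, and C8, the other alkyne carbon, is its immediate neighbour. What does the exchange of methyl for methoxy do to the barrier? Does it reach the new bond at C5, the new bond at C8, or both? Where on the alkyne does any difference appear?

We need a convention before we name an energy: unless something else is named, an energy here is an electronic energy at ωB97M-V/def2-TZVP on geometries from B3LYP-D3(BJ)/def2-SVP in the gas phase, and a barrier is counted from the separated molecules. In the calculation, from the methyl member to the methoxy member the barrier in electronic energy above the separated molecules at ωB97M-V/def2-TZVP//B3LYP-D3(BJ)/def2-SVP in the gas phase goes down by 1.5 kcal/mol, from 15.1 kcal/mol to 13.6 kcal/mol. Where does each step end, once the ring has closed? Beyond the saddle point lies the product, and the reaction energy in electronic energy between the separate, relaxed molecules of the two sides at ωB97M-V/def2-TZVP//B3LYP-D3(BJ)/def2-SVP in the gas phase for the methoxy member, -55.1 kcal/mol, is lower than that for the methyl member, -48.8 kcal/mol.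

Let us go back to the two transition states, and fix our terms for describing them: the charges are IAO charges and the bond orders are of Wiberg's kind, in the IAO basis, at B3LYP-D3(BJ)/def2-SVP. Along the reaction path, the transition state is early in both members. How far has C1-C5 come, at the carbon that carries the group? How far has O9-C8 come, at the carbon that carries the hydrogen? And what charges sit on C1 and O9, the atoms of the nitrone that these bonds reach? The two members are about the same in the share of its change in bond order that C1-C5 has made, the share of its change in bond order that O9-C8 has made, the charge on C1 and the charge on O9, all at the transition state.

That leaves the two alkyne carbons. We look at C5, the atom bearing the group, where the charge on C5 at the transition state of the methyl member, -0.08 e, is more negative than that at the transition state of the methoxy member, 0.11 e. Next door at C8, the optimised structures give a second contrast: the charge on C8 at the transition state of the methyl member, -0.17 e, is more positive than that at the transition state of the methoxy member, -0.29 e.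

Does the charge on C8 go along with the barrier in this pair?

In this pair the lower barrier in electronic energy above the separated molecules at ωB97M-V/def2-TZVP//B3LYP-D3(BJ)/def2-SVP in the gas phase goes with the more negative charge on C8 at the transition state.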